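The forecaster could see the two reactants, `N[CH2:5]N` and `N[CH:2]=[O:9]`, the single product `N[C@@H:2]([OH:9])[CH:5](N)N`, and the list of bonds that change. It saw no length, no bond order and no energy from any calculation. Read off the drawn structures, C5 carries two amino groups and the hydrogen H5, and C2 carries one amino group and the doubly bonded O9. Between reactants and product, C5-C2 forms, H5-O9 forms and C5-H5 breaks, while C2-O9 drops to a single bond. The reacting atoms C5, H5, O9 and C2 close a ring of four atoms at the saddle point.

The forecaster reasoned that a ring this small would be costly for a hydrogen shift, since the hydrogen could not sit on a line between the carbon it leaves and the oxygen it goes to. It thought that the carbonyl double bond would have to be given up before the new bonds could pay anything back. The forecaster argued that the two amino groups on C5 should ease the carbon-carbon bond. It also expected the amino group on C2 to make O9 a better taker of H5, but it reasoned that the same group would make C2 a poorer target for C5. Weighing these, the forecaster expected the substituents to help without removing the cost of the ring. For the hydrogen, the forecaster pictured a position roughly between its two partners and somewhat closer to oxygen, because it thought the oxygen-hydrogen bond would be the shorter and stronger of the two. With the carbon-carbon bond partly made and the carbonyl stretched, the forecaster judged that the transition state would be central.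

Bond orders (Wiberg, IAO basis) and IAO charges are ours, at B3LYP-D3(BJ)/def2-SVP on the geometries of the RGD1 data set. The saddle point and the energies are that set's own: electronic energies at B3LYP-D3/TZVP in the gas phase, each side as the set optimised it, each molecule on its own. The set assigned the saddle point to this reaction with a trained classifier, and it reports no path followed from it at a DFT level.

The hydrogen is the natural place to look. The optimised saddle point has H5-O9 measuring 1.18 Å at the transition state. On that distance: the forecast of 1.30 Å for H5-O9 was 0.12 Å too long, which counts as a hit. On the carbon side of the same hydrogen, the structure shows C5-H5 measuring 1.52 Å. The forecast of 1.40 Å for C5-H5 was 0.12 Å too short, which counts as a hit. The remaining side of the ring has C5-C2 measuring 2.26 Å, and the carbonyl appears as C2-O9 with a bond order of 1.14.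

How far has each bond come in bond order? For the two bonds to hydrogen, C5-H5 stands at 71% of its change in bond order, and H5-O9 stands at 51% of its change in bond order. For the carbon-carbon bond, C5-C2 stands at 31% of its change in bond order. At the transition state, C5-C2 is less advanced than C5-H5, and at the transition state, H5-O9 is further along than C5-C2. Over the set, the three forming and breaking bonds have made 51% of their change in bond order on average at the transition state. As to where the saddle point lies between the two sides, the blind forecast that the transition state would be central holds: the transition state is central.

That leaves the energies. The two sides are linked by a reaction energy of -0.1 kcal/mol. For the back reaction the data set has a reverse barrier above the product that comes to 78.4 kcal/mol. In the forward direction the calculation finds a barrier of 78.3 kcal/mol above the separate reactants. Against that figure, the blind forecast of 48.0 kcal/mol for the barrier was 30.3 kcal/mol too low.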